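Look at the drawing before anything else: `CC[c:5]1o[cH:6][cH:2][cH:3]1.Clc1ccccc1[CH:9]=[O:8]>>CC[C@:5]12O[C@H:6]([CH:2]=[CH:3]1)[O:8][C@H:9]2c1ccccc1Cl`. The furan `CC[c:5]1[cH:3][cH:2][cH:6]o1` carries an ethyl group on C5, the ring carbon next to the ring oxygen. C6, on the other side of that oxygen, carries only a hydrogen. The partner is the aldehyde `[O:8]=[CH:9]c1ccccc1Cl`: C9 carries a hydrogen and the ring with the ortho chlorine, and O8 is the carbonyl oxygen. Two bonds form, C5-C9 and C6-O8. C9-O8 drops to a single bond and C3-C2 rises to a double bond.

The second reaction changes one thing: `CO[c:5]1[cH:3][cH:2][cH:6]o1` takes the place of the ethyl furan, and the aldehyde stays the same. The methoxy group stands on C5 itself, an atom that takes one of the new bonds.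

The forecaster reasoned that the furan would push electrons into the empty orbital of the carbonyl group. An ethyl group should nudge the filled orbital of the furan up only slightly. A methoxy group joined directly to the ring should raise that orbital considerably. The forecaster thought that methoxy on the bonding carbon would mute this effect somewhat. It concluded that the methoxy member should still have the lower barrier, and it guessed a size for the gap.

The setting, unless another is named: electronic energy, ωB97M-V/def2-TZVP//B3LYP-D3(BJ)/def2-SVP, the gas phase, with a barrier measured from the separated molecules. The blind forecast that the methoxy member would have the lower barrier does not hold: the barrier in electronic energy above the separated molecules at ωB97M-V/def2-TZVP//B3LYP-D3(BJ)/def2-SVP in the gas phase for the ethyl member, 22.2 kcal/mol, is lower than that for the methoxy member, 23.8 kcal/mol. On the size of the gap, the blind forecast of 3.0 kcal/mol for the gap by which the methoxy member would lie below the other, both barriers taken in electronic energy above the separated molecules at ωB97M-V/def2-TZVP//B3LYP-D3(BJ)/def2-SVP in the gas phase, came out 4.6 kcal/mol too large. Set member against member, the barrier in electronic energy above the separated molecules at ωB97M-V/def2-TZVP//B3LYP-D3(BJ)/def2-SVP in the gas phase of the methoxy member lies 1.6 kcal/mol above that of the ethyl member.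

Now to the transition states. At each one the reacting atoms form a ring of six atoms, on the exo path. The bond orders are of Wiberg's kind, in the IAO basis and the charges are IAO charges, at B3LYP-D3(BJ)/def2-SVP. The atom to ask about is C5, the carbon carrying the group that was changed. The charge on C5 at the transition state of the ethyl member, 0.18 e, is more negative than that at the transition state of the methoxy member, 0.35 e. At the other end of C5-C9, the charge on C9 at the transition state of the methoxy member, 0.07 e, is more negative than that at the transition state of the ethyl member, 0.10 e.

How far has each new bond come? The two members are about the same in the share of its change in bond order that C5-C9 has made, the share of its change in bond order that C6-O8 has made, the charge on C6 and the charge on O8, all at the transition state. C6-O8 and C5-C9 are about equally far along at the transition state of the methoxy member. And where on the path does the saddle point sit? The transition state is central in both members.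

The step ends in `CC[C@]12C=C[C@H](O[C@H]1c1ccccc1Cl)O2` and `CO[C@@]12C=C[C@@H](O[C@@H]1c1ccccc1Cl)O2`. For these two end points, the reaction energy in electronic energy between the separate, relaxed molecules of the two sides at ωB97M-V/def2-TZVP//B3LYP-D3(BJ)/def2-SVP in the gas phase for the ethyl member, 0.4 kcal/mol, is higher than that for the methoxy member, -0.7 kcal/mol. For a second reading of the barriers, the barrier in electronic energy above the separated molecules at B3LYP-D3(BJ)/def2-SVP in the gas phase for the ethyl member, 21.4 kcal/mol, and that for the methoxy member, 22.1 kcal/mol, are about the same.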